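`[N-:6]=[N+:2]=[O:4].CC(C)(C)[CH:7]=[CH2:9]>>CC(C)(C)[C@H:7]1[N:6]=[N:2][O:4][CH2:9]1`

`[N-:6]=[N+:2]=[O:4].CN(C)C(=O)[CH:7]=[CH2:9]>>CN(C)C(=O)[C@@H:7]1[N:6]=[N:2][O:4][CH2:9]1`

Read from left to right, both reactions drawn here are of one class: each is a 1,3-dipolar cycloaddition of nitrous oxide to an alkene.

What stays the same in both reactions is nitrous oxide and the reacting part of the alkene. Nitrous oxide is a chain of three atoms, with N6 at one end, N2 in the middle and O4 at the other end; N2 carries a formal plus charge and N6 a formal minus charge. The alkene brings the double bond C9-C7. C9 is the bare methylene end, and C7 carries one hydrogen and the substituent. In the tert-butyl member and the dimethylcarbamoyl member alike, two bonds form in the same step: O4-C9 at the methylene end and N6-C7 at the substituted end. As drawn, no bond breaks outright: O4-N2 drops to a single bond, and C9-C7 drops to a single bond. The tert-butyl member has a carbon bearing three methyl groups on C7. The dimethylcarbamoyl member has a carbonyl carbon there, bonded to oxygen and to a nitrogen with two methyl groups. This is the one group that changes, and it sits directly on C7, an atom that gains a bond. Each product is a five-membered ring of C7, N6, N2, O4 and C9, drawn with a double bond between N6 and N2 and with the group still on C7.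

Every barrier below is an electronic energy in the gas phase; either member's barrier starts from the separated molecules; gaps of 1.0 kcal/mol or less are left uncalled; one set of geometries, from B3LYP-D3(BJ)/def2-SVP, serves both levels. For the tert-butyl member the barrier at B3LYP-D3(BJ)/def2-SVP is 23.6 kcal/mol, for the dimethylcarbamoyl member it is 21.1 kcal/mol; the dimethylcarbamoyl member's is the lower by 2.5 kcal/mol. The barriers at ωB97M-V/def2-TZVP are 29.1 kcal/mol for the tert-butyl member and 26.0 kcal/mol for the dimethylcarbamoyl member; the gap is 3.1 kcal/mol, and the lower barrier is the dimethylcarbamoyl member's. With the change of level the tert-butyl member's barrier moves by +5.5 kcal/mol and the dimethylcarbamoyl member's by +4.9 kcal/mol: the gap (the dimethylcarbamoyl member's barrier less the tert-butyl member's) goes from -2.5 kcal/mol to -3.1 kcal/mol and so moves by 0.6 kcal/mol. For the 214 pairs counted in this class, which 201 reactions make up, a gap moves by 0.4 kcal/mol in the median where a barrier moves by 5.4 kcal/mol (sizes alone), and by 0.9 kcal/mol or less in eight pairs of ten; counted over the 120 pairs whose gap is called at B3LYP-D3(BJ)/def2-SVP: the same order at ωB97M-V/def2-TZVP in 100, the other order in none, too close to call in 20; this pair is among those counted. If a further pair of this class is in question, carry the gap over from B3LYP-D3(BJ)/def2-SVP to ωB97M-V/def2-TZVP unchanged and allow 0.9 kcal/mol, which covers eight cases of ten; the barriers themselves move at least twice as far: 5.4 kcal/mol in the median against 0.4 kcal/mol; the 0.9 kcal/mol comes from the spread of the gaps' moves and says nothing of the error of either level. This pair's own move of the gap, 0.6 kcal/mol, lies within the 0.9 kcal/mol that covers eight cases of ten; and the order stands: the lower barrier is the dimethylcarbamoyl member's at B3LYP-D3(BJ)/def2-SVP and at ωB97M-V/def2-TZVP.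

How often such an estimate holds was counted on some computed cases of the class; for further cases it may hold less often.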